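`O=c1o[cH:7][cH:9][cH:2][cH:6]1.C/[CH:8]=[CH:3]\Cl>>C[C@@H:8]1[C@H:6]2C(=O)O[C@H:7]([CH:9]=[CH:2]2)[C@@H:3]1Cl`

`O=c1o[cH:7][cH:9][cH:2][cH:6]1.CC/[CH:3]=[CH:8]\C>>CC[C@@H:3]1[C@H:7]2OC(=O)[C@H:6]([CH:2]=[CH:9]2)[C@@H:8]1C`

As drawn, from left to right, either reaction is a Diels-Alder reaction of a 2-pyrone with an alkene.

Both reactions use the same diene, the pyrone, an unsaturated six-membered lactone whose ring holds one oxygen atom, a carbonyl carbon and four further carbons. Its diene unit runs C6, C2, C9, C7, with C6 bonded to the carbonyl carbon and C7 bonded to the ring oxygen. The partner in each reaction is a cis alkene with the double bond C8-C3, and C8 carries a methyl group in both. Two bonds form, C6-C8 and C7-C3, and no bond breaks as drawn. C6-C2, C9-C7 and C8-C3 each drop to a single bond, and C2-C9 rises to a double bond. The one group that differs sits on C3: a chlorine atom in the chloro member, an ethyl group in the ethyl member. C3 is an atom that gains a bond, and the changed group stands directly on it. Each product is a bridged bicyclic lactone with bridgeheads C6 and C7, linked by the intact lactone unit, by C2-C9 and by C8-C3.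

The numbers compared are electronic energies at B3LYP-D3(BJ)/def2-SVP; both members' barriers are counted from the separated molecules; which barrier is the lower is said only for gaps over 1.0 kcal/mol; both media use one set of geometries, optimised in the gas phase.

In the gas phase the calculation gives 17.7 kcal/mol for the chloro member and 16.3 kcal/mol for the ethyl member, a gap of 1.4 kcal/mol with the ethyl member as the lower.

The chloro member's barrier stands at 18.4 kcal/mol and the ethyl member's at 16.2 kcal/mol in a conductor-like polarizable continuum model of acetonitrile: the two lie 2.2 kcal/mol apart, and the ethyl member has the lower barrier.

Between the gas phase and the conductor-like model of acetonitrile the two barriers move by +0.7 kcal/mol (the chloro member) and -0.1 kcal/mol (the ethyl member): the gap (the ethyl member's barrier less the chloro member's) goes from -1.4 kcal/mol to -2.2 kcal/mol and so moves by 0.8 kcal/mol.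

For the 178 pairs counted in this class, which 125 reactions make up, 0.6 kcal/mol is the median size of a barrier's move and 0.7 kcal/mol that of a gap's; eight of ten gaps move by 1.2 kcal/mol or less; counted over the 128 pairs whose gap is called in the gas phase: the same order in the conductor-like model of acetonitrile in 111, the other order in none, too close to call in 17; this pair is one of those counted.

Should a further pair of this class come up, the gap in the conductor-like model of acetonitrile is estimated as the gap in the gas phase, plus or minus 1.2 kcal/mol in eight cases of ten; a barrier's own median move, 0.6 kcal/mol, does not exceed a gap's 0.7 kcal/mol; how true the continuum model is lies outside these numbers.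

This pair's gap moves by 0.8 kcal/mol, within the allowance of 1.2 kcal/mol; the order of the two holds, with the ethyl member the lower in the gas phase as in the conductor-like model of acetonitrile.

How often such an estimate holds was counted on some computed cases of the class; for further cases it may hold less often.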